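How high is the barrier of the step `O(c1[c:7]c(C)c(cc1C(=O)c1cc(n[nH]1)C(F)(F)F)Cl)C[CH:2]=[CH2:9]>>c1(C(F)(F)F)cc(C(=O)c2c3[c:7]([C@H:2]([CH2:9])CO3)c(c(Cl)c2)C)[nH]n1`, and how long is the forming bond at the saddle point?

C7 is a ring carbon that bears the unpaired electron. One ring neighbour of C7 carries the methyl group and the other carries the ether oxygen. That oxygen is joined through a methylene to C2, the inner alkene carbon, and C9 is the terminal alkene carbon. The chloro group and the ketone sit at other ring positions. C2-C7 forms and C9-C2 turns into a single bond. In the product C9 is a methylene outside the ring with the unpaired electron.

The drawing shows an attack of an aryl radical on an allyl group that makes a five-membered ring.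

The forecaster reasoned that the aryl radical would be very reactive and poorly stabilised. It expected a strongly exothermic bond change and an early transition state with a long forming bond. The forecaster thought the short tether would hold C2 close to the radical orbital. The forecaster judged that the methyl group next to C7 would raise the barrier marginally. It reasoned that the electronic barrier should be low. The forecaster assumed that freezing the rotations of the allyl chain would add an entropy penalty to the free energy barrier. The forecaster expected the ring constraint to tighten the forming bond slightly against intermolecular aryl additions.

Now the geometry. The computed structure shows C2-C7 at 2.34 Å in the transition state and C9-C2 measuring 1.34 Å in the transition state. The forecast of 2.29 Å for C2-C7 ended up 0.05 Å too short. Beside these lengths stand C9-C2 measuring 1.32 Å at the reactant end of the path and C2-C7 measuring 1.52 Å in the path's last minimum.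

Now the height of the step. The energies and geometries were produced by a neural network potential named OrbMol v2. For the energies, gas-phase free energy (Grimme's treatment of low modes, 1 atm and 298 K) is meant, measured from the minimum on the reactant side. The step has a barrier of 2.8 kcal/mol. The blind forecast of 6.0 kcal/mol for the barrier proved 3.2 kcal/mol too high. Its balance is a reaction energy of -33.4 kcal/mol, between the two end minima. The path started from one initial conformer. The potential stands in for ωB97M-V with def2-TZVPD.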